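`C[C:3](C)=[O+:7][O-:4].CC1([SH:5])CC1`

Two bonds to make, C3-S5 and O4-H5, and one to break, S5-H5: that is what you read off this drawing, `C[C:3](C)=[O+:7][O-:4].CC1([SH:5])CC1>>CC1([S:5][C:3](C)(C)[O:7][OH:4])CC1`. The step drawn here, read from left to right, is an addition of the S-H bond of a single thiol molecule across a carbonyl oxide, computed in the gas phase.

What do you have on the left? In the carbonyl oxide `C[C:3](C)=[O+:7][O-:4]`, C3 carries two methyl groups and a double bond to O7; O7 has the formal positive charge and a single bond to O4, and O4 has the formal negative charge. The thiol `CC1([SH:5])CC1` contains a three-membered carbon ring. One ring carbon bears a methyl group and S5, and S5 bears H5.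

And on the right? You have one molecule, `CC1([S:5][C:3](C)(C)[O:7][OH:4])CC1`, with no formal charges. Count the atoms and you find every atom of both reactants in it. Where does H5 go? It passes from S5 to O4, and O7 and O4 form a hydroperoxy group on C3. What becomes of C3? C3-O7 drops to a single bond, and C3 carries four single bonds: to its two methyl groups, to O7 and to S5. S5 now stands between two carbons, C3 and the ring carbon, as the sulfur of a sulfide link.

Each reaction energy is taken between the separate, relaxed molecules of the two sides; the geometries come from B3LYP-D3(BJ)/def2-SVP and stay the same at both levels; all energies are electronic energies in the gas phase. The reaction energy of this step is -41.7 kcal/mol at B3LYP-D3(BJ)/def2-SVP, -36.5 kcal/mol at B3LYP-D3(BJ)/def2-TZVP, a shift of +5.2 kcal/mol. Over 92 counted steps of this class, the median shift is +6.0 kcal/mol and eight of ten fall between +5.2 kcal/mol and +7.4 kcal/mol; this step, one of those counted, lies at the lower end of that span. As to a further step of the class, the class's rule gives that step's reaction energy at B3LYP-D3(BJ)/def2-TZVP as the one at B3LYP-D3(BJ)/def2-SVP plus 6.0 kcal/mol, give or take 1.4 kcal/mol, that span's farthest reach from its median; such a margin covers the move from one level to the other and says nothing of the error left at the second. On this step: -41.7 kcal/mol plus 6.0 kcal/mol gives -35.7 kcal/mol; the calculation at B3LYP-D3(BJ)/def2-TZVP has -36.5 kcal/mol; the difference, 0.8 kcal/mol, is inside the margin; if the 6.0 kcal/mol is left out, the gap comes to 5.2 kcal/mol.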